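We start with what is drawn. On the left of the board stands `CCC[NH2+:4][BH3-:1]`: a propyl group on N4, H4 on N4, H1 on B1, and the boron bonded straight to that nitrogen. Beside it we write the two ketones, `C[C:2](C(F)F)=[O:7]` and `C[C:2](c1ncco1)=[O:7]`. Each has a methyl group and O7 on C2, and the third substituent on C2 is the one thing we change. One ketone carries the difluoromethyl group, a single carbon bearing two fluorines. The other carries the oxazol-2-yl group, a ring of five atoms whose nitrogen and oxygen are both bonded to the carbon joined to C2. In both reactions, H4-O7 and H1-C2 form; H4-N4 and B1-H1 break. The varied group sits directly on C2, an atom that receives a new bond.

The forecaster reasoned that the difluoromethyl group would pull density from C2 and make the carbonyl an eager acceptor of H1. It reasoned that this group would have no conjugation to lose as C2 pyramidalized. The forecaster expected the oxazol-2-yl ring to activate the carbonyl as well. It thought that conjugation with the ring would stabilize the ketone and that part of this stabilization would be forfeited as C2 pyramidalized. The forecaster concluded that the difluoromethyl ketone would have the lower barrier and that the gap would come to a definite figure.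

Here the level is ωB97M-V/def2-TZVP//B3LYP-D3(BJ)/def2-SVP in the gas phase, energies are told in electronic energy and a barrier is measured from the separated molecules, save where something else is named. On the order of the two members, the blind forecast that the difluoromethyl member would have the lower barrier holds: the barrier in electronic energy above the separated molecules at ωB97M-V/def2-TZVP//B3LYP-D3(BJ)/def2-SVP in the gas phase for the oxazol-2-yl member, 7.4 kcal/mol, is higher than that for the difluoromethyl member, 2.7 kcal/mol. The blind forecast of 2.5 kcal/mol for the gap by which the difluoromethyl member would lie below the other, both barriers taken in electronic energy above the separated molecules at ωB97M-V/def2-TZVP//B3LYP-D3(BJ)/def2-SVP in the gas phase, came out 2.2 kcal/mol too small. Said from the oxazol-2-yl side, the barrier in electronic energy above the separated molecules at ωB97M-V/def2-TZVP//B3LYP-D3(BJ)/def2-SVP in the gas phase of the oxazol-2-yl member lies 4.7 kcal/mol above that of the difluoromethyl member.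

Now we turn to the two transition states. Bond orders are Wiberg bond orders in the IAO basis, at B3LYP-D3(BJ)/def2-SVP. The group stands on C2. The next bonds to ask about are H1-C2 and B1-H1. The two members are about the same in the mean share of their change in bond order that the four forming and breaking bonds have made, the share of its change in bond order that H1-C2 has made and the share of its change in bond order that B1-H1 has made, all at the transition state. Within each member, B1-H1 and H1-C2 are about equally far along at the transition state of the difluoromethyl member, and at the transition state of the oxazol-2-yl member, B1-H1 and H1-C2 are about equally far along.

We move out to H4, passing from N4 to O7. The share of its change in bond order that H4-O7 has made at the transition state of the oxazol-2-yl member, 36%, is larger than that at the transition state of the difluoromethyl member, 27%. On the nitrogen side, the share of its change in bond order that H4-N4 has made at the transition state of the oxazol-2-yl member, 34%, is larger than that at the transition state of the difluoromethyl member, 26%. Inside each member, H4-O7 and H4-N4 are about equally far along at the transition state of the difluoromethyl member, and at the transition state of the oxazol-2-yl member, H4-O7 and H4-N4 are about equally far along.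

Next we set the bonds of H1 against those of H4. At the transition state of the difluoromethyl member, H4-O7 is less advanced than H1-C2, and B1-H1 is further along than H4-N4 at the transition state of the difluoromethyl member. For the ring, at the transition state of the oxazol-2-yl member, B1-H1 is further along than H4-N4.

How evenly do the four bonds change? The synchronicity at the transition state of the difluoromethyl member, 0.81, is smaller than that at the transition state of the oxazol-2-yl member, 0.88.

And where does the step end? The reaction energy in electronic energy between the separate, relaxed molecules of the two sides at ωB97M-V/def2-TZVP//B3LYP-D3(BJ)/def2-SVP in the gas phase for the oxazol-2-yl member, -20.4 kcal/mol, is higher than that for the difluoromethyl member, -24.8 kcal/mol.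

One more pair of barriers remains for the board: the barrier in electronic energy above the separated molecules at B3LYP-D3(BJ)/def2-SVP in the gas phase for the oxazol-2-yl member, 1.7 kcal/mol, is higher than that for the difluoromethyl member, -4.5 kcal/mol.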